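We begin at the reactant end of the path, with two separate molecules on the board and every bond as drawn: `COC(=O)C[C:7]#[N+:3][S-:5].C/[CH:2]=[CH:8]\C=O>>COC(=O)C[C:7]1=[N:3][S:5][C@@H:2](C)[C@H:8]1C=O`. Take the left-hand partner, `COC(=O)C[C:7]#[N+:3][S-:5]`. Its chain runs from a methyl ester group through a methylene carbon to C7, C7 carries a triple bond to N3, and N3 is bonded to S5. The formal charges sit at this end of the molecule: plus on N3, minus on S5. The right-hand partner, `C/[CH:2]=[CH:8]\C=O`, is an alkene: C2 bears a methyl group, C8 bears an aldehyde group, and C8-C2 is drawn as a double bond.

The step drawn here, read from left to right, is a 1,3-dipolar cycloaddition of a nitrile sulfide to an alkene.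

Reading across the arrow, we pair C7 with C8 and S5 with C2. So C7-C8 forms and S5-C2 forms, two new bonds, and the atoms C7, N3, S5, C2 and C8 are linked in that order around a ring. C8-C2 drops to a single bond, and C7-N3 is drawn as a double bond on the right-hand side. The drawn product holds a five-membered ring and carries no formal charges. In it, C7 keeps the methylene carbon with its ester group, C2 keeps the methyl group, C8 keeps the aldehyde group, and C2 and C8 are drawn as stereocentres.

To follow this on the board we need a scale for energies and one for bonds. Throughout, energies are given in electronic energy at B3LYP-D3(BJ)/def2-SVP in the gas phase, unless something else is named, and a barrier is counted from the complex of the two partners. Likewise, bond orders are Wiberg bond orders in the IAO basis.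

Now to the path itself, with our eyes on C7-C8 and S5-C2. 25% into the stretch of the path in which the bonds change, the electronic energy at B3LYP-D3(BJ)/def2-SVP in the gas phase stands at 8.3 kcal/mol above the complex of the two partners; C7-C8 is 2.53 Å long (bond order 0.10), S5-C2 is 2.70 Å long (0.20).

Where does the transition state lie? The transition state lies at 43% of the stretch of the path in which the bonds change. Judged by how far the bond changes have come, the transition state is early.

How high is it? The calculation gives a barrier of 10.6 kcal/mol in electronic energy above the complex of the two partners at B3LYP-D3(BJ)/def2-SVP in the gas phase. Beside it stands a barrier of 12.3 kcal/mol in electronic energy above the complex of the two partners at ωB97M-V/def2-TZVP//B3LYP-D3(BJ)/def2-SVP in the gas phase.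

We stay with C7-C8 and S5-C2 on the other side of the saddle point. 50% into the stretch of the path in which the bonds change, the electronic energy at B3LYP-D3(BJ)/def2-SVP in the gas phase stands at 9.9 kcal/mol above the complex of the two partners; C7-C8 is 2.19 Å long (bond order 0.35), S5-C2 is 2.50 Å long (0.44). At 50% of that stretch the path is not yet at its end: the energy there lies 39.6 kcal/mol above the minimum at the product end of the path. The step comes out with a -29.7 kcal/mol reaction energy in electronic energy between the minima at the two ends of the path at B3LYP-D3(BJ)/def2-SVP in the gas phase.

How many stages does the path have? The path has a single stage.

Do C7-C8 and S5-C2 change together, or one after the other? C7-C8 is half changed at 59% of the stretch of the path in which the bonds change, and S5-C2 is half changed at 54% of that stretch. On the same geometries the more reliable ωB97M-V/def2-TZVP gives this step a reaction energy of -40.2 kcal/mol.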